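The frontier orbital energies of the two reacting molecules open this case, the step `C[N-:2][N+:6]#[C:9]c1ccc(F)cc1.[CH2:4]=[O:3]>>C[N:2]1[N:6]=[C:9](c2ccc(F)cc2)[O:3][CH2:4]1`. As drawn, from left to right, this step is a 1,3-dipolar cycloaddition of a nitrile imine to a carbonyl group. Partner A is `C[N-:2][N+:6]#[C:9]c1ccc(F)cc1`, which bears N2, N6 and C9, and partner B is `[CH2:4]=[O:3]`, which bears O3 and C4. The orbitals in question are the HOMO of partner A at -5.9 eV at B3LYP-D3(BJ)/def2-SVP and the LUMO of partner A at -1.5 eV at B3LYP-D3(BJ)/def2-SVP. Opposite them stand the HOMO of partner B at -7.4 eV at B3LYP-D3(BJ)/def2-SVP and the LUMO of partner B at -1.3 eV at B3LYP-D3(BJ)/def2-SVP. Which pairing of an occupied with an empty orbital is the closer? The gap from the HOMO of partner B to the LUMO of partner A at B3LYP-D3(BJ)/def2-SVP, 5.9 eV, is larger than the gap from the HOMO of partner A to the LUMO of partner B at B3LYP-D3(BJ)/def2-SVP, 4.7 eV.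

The structures show what these orbitals have to accomplish. Partner A carries a methyl group on N2 and a fluorophenyl ring on C9, with a negative formal charge on N2 and a positive one on N6. N6 and C9 are joined by a triple bond. Partner B has O3 double-bonded to C4, and C4 bears two hydrogens. Two bonds form, C9-O3 and N2-C4, and a five-membered ring closes through N2, N6, C9, O3 and C4. O3-C4 drops to a single bond, and C9-N6 is drawn as a double bond in the product.

Bond orders are Wiberg bond orders in the IAO basis and charges are IAO charges, at B3LYP-D3(BJ)/def2-SVP. How long are the forming bonds at the saddle point, and how far has each come? The optimised structure has C9-O3 at 2.24 Å and N2-C4 at 2.09 Å at the transition state, a ring of five reacting atoms. For comparison stand C9-O3 at 1.38 Å at the product end of the path and N2-C4 at 1.46 Å. The bond order of N2-C4 at the transition state, 0.35, is larger than that of C9-O3, 0.18. In terms of progress, C9-O3 has made 17% of its change in bond order at the transition state, and N2-C4 has made 32% of its change in bond order. The two forming bonds have made 25% of their change in bond order on average, with a synchronicity of 0.70 at the transition state. For the multiple bonds of the two partners, the saddle point shows a bond order of 2.15 for C9-N6 at the transition state and a bond order of 1.63 for O3-C4. This is an early transition state, and along the path the bonds change in one stage.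

What happens to the charge across the new carbon-oxygen contact? The path starts with -0.05 e on C9 at the reactant end of the path and -0.39 e on O3. Next come 0.16 e on C9 at the transition state and -0.48 e on O3.

What does it cost to bend each partner into shape? Barriers are counted from the complex of the two partners; unless something else is named they are given in electronic energy, in the gas phase, at ωB97M-V/def2-TZVP//B3LYP-D3(BJ)/def2-SVP. The electronic distortion energy of partner B at B3LYP-D3(BJ)/def2-SVP in the gas phase, 4.6 kcal/mol, is smaller than that of partner A, 13.9 kcal/mol. Against that cost stands an electronic interaction energy of -22.3 kcal/mol between the two distorted partners at the transition state at B3LYP-D3(BJ)/def2-SVP in the gas phase.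

How high is the step itself? The calculation finds a 5.1 kcal/mol barrier in electronic energy above the complex of the two partners at ωB97M-V/def2-TZVP//B3LYP-D3(BJ)/def2-SVP in the gas phase. And where does it end? The path closes with a reaction energy in electronic energy between the minima at the two ends of the path at ωB97M-V/def2-TZVP//B3LYP-D3(BJ)/def2-SVP in the gas phase that comes to -59.0 kcal/mol.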